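`CC(=O)c1ccc(/[C:4](=[CH:7]/[CH:1]=[CH2:6])[CH:2]=[CH2:8])cc1>>CC(=O)c1ccc([C:4]2=[CH:2][CH2:8][CH2:6][CH:1]=[CH:7]2)cc1`

`Cc1ccc(/[C:4](=[CH:7]/[CH:1]=[CH2:6])[CH:2]=[CH2:8])cc1>>Cc1ccc([C:4]2=[CH:2][CH2:8][CH2:6][CH:1]=[CH:7]2)cc1`

Taken from left to right as drawn, each of the two reactions is a 6 pi electrocyclic ring closure.

The 4-acetylphenyl member and the 4-methylphenyl member share one six-carbon framework, which runs C6, C1, C7, C4, C2, C8. On the left-hand side of each reaction, these atoms form an open chain with three alternating double bonds and a methylene end at each of C6 and C8. On the right-hand side, the same six atoms form a six-membered carbon ring with two double bonds, and C6 and C8 are neighbouring ring members. The right-hand side has one bond that the left-hand side lacks: C6-C8, the new bond that closes the ring. C1-C7 rises to a double bond, and so does C4-C2. C6-C1, C7-C4 and C2-C8 each drop to a single bond, and those three double bonds are gone from the right-hand side.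

The one group that is changed is the substituted benzene ring on C4: 4-acetylphenyl in one member, 4-methylphenyl in the other. On both sides of each reaction, this group sits directly on C4, an atom whose bonds change. On the right-hand side, C4 is a member of the new ring. The acetyl or methyl group, the part that differs, stands further off, on the benzene carbon opposite the one bonded to C4.

What is compared throughout is the reaction energy at B3LYP-D3(BJ)/def2-SVP in the gas phase; reaction energies are ranked with their signs, the more negative being the lower, and not ranked at 1.0 kcal/mol or less apart; the four numbers rest on the structures optimised at B3LYP-D3(BJ)/def2-SVP, on which the harmonic frequencies are computed at the same level; both reaction energies are defined alike: the difference between the reactant and the product, each at its lowest located minimum, with the left-hand side subtracted; each free energy is that of ideal gases at 1 atm and 298.15 K.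

The 4-acetylphenyl member has a reaction energy of -18.8 kcal/mol in electronic energy, the 4-methylphenyl member one of -18.4 kcal/mol: too close to call, the difference being 0.4 kcal/mol.

The reaction energies in free energy are -15.7 kcal/mol (the 4-acetylphenyl member) and -14.5 kcal/mol (the 4-methylphenyl member); the difference comes to 1.2 kcal/mol, and the lower value belongs to the 4-acetylphenyl member.

Run the 4-methylphenyl member's reaction forwards and the 4-acetylphenyl member's backwards, on paper: the energy of that exchange is the 4-methylphenyl member's reaction energy less the 4-acetylphenyl member's.

As the kind of energy changes, the 4-acetylphenyl member's reaction energy shifts by +3.1 kcal/mol, the 4-methylphenyl member's by +3.9 kcal/mol; the difference was +0.4 kcal/mol and becomes +1.2 kcal/mol: a change of 0.8 kcal/mol.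

In this class, where 146 pairs of 97 reactions are counted, 0.2 kcal/mol is the median size of a difference's change, 3.2 kcal/mol that of a reaction energy's shift; in eight pairs out of ten the change is 0.7 kcal/mol or less; a lower member is named in electronic energy in 101 pairs; in free energy that member stays lower in 84, gives way in none, and the call is too close in 17; this pair was itself counted for the class.

If a pair is a new one of this class, the difference in electronic energy serves as the estimate in free energy, to within 0.7 kcal/mol eight times out of ten; the lower member stays the lower in 84 of 101 pairs that can be ranked; one reaction energy alone shifts by 3.2 kcal/mol in the median, at least double the 0.2 kcal/mol of a difference; the accuracy of the harmonic treatment is not what these counts test.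

Carried over unchanged, this pair's difference would be off by 0.8 kcal/mol, outside the 0.7 kcal/mol allowed; no ranking can be given in electronic energy; in free energy the 4-acetylphenyl member is the lower.

How often such an estimate holds was counted on some computed cases of the class; for further cases it may hold less often.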